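What did the forecaster have to go on? Only the drawn reaction `C[CH2:4][C:2](N)(C[C:6](O)=[O:3])[OH:9]>>C[CH2:4][C:6](O)(C[C:2](N)=[O:9])[OH:3]`, the list of bonds that change, and the question put to it. It saw no length, no bond order and no energy.

What do the drawings themselves say? In the reactant `C[CH2:4][C:2](N)([OH:9])C[C:6](=[O:3])O`, C2 bears an amino group, the hydroxyl group O9-H9 and the methylene carbon C4 of an ethyl group. One further methylene group joins C2 to C6, the carbon of the acid group, whose doubly bonded oxygen is O3. In the product `C[CH2:4][C:6](O)([OH:3])C[C:2](N)=[O:9]`, the ethyl group sits on C6. Between the two drawings C4-C2 breaks and C6-C4 forms. O9-H9 breaks and O3-H9 forms. C2-O9 rises to a double bond, and C6-O3 drops to a single bond. The six atoms C4, C2, O9, H9, O3 and C6 make up the ring of the transition state.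

How high did the forecaster think the barrier would be? The forecaster judged an alkyl group to be a poor migrating group. It reasoned that C4 would have to bridge two carbons that are separated by a third. It thought that the old bond to carbon should be weakened before the new one gave much in return. The forecaster reasoned that the proton handed over inside the ring would keep charge separation small, and that the amino group would support the new carbonyl group at C2. Even so, a very high barrier was expected.

Where did it place the transition state? The forecaster expected a small driving force toward the product. With a high barrier besides, it concluded that the transition state should be central. The forecaster therefore pictured C4-C2 as stretched and H9 as shared between O9 and O3.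

Whose numbers come next?

The saddle point and the energies are the RGD1 data set's: electronic energies at B3LYP-D3/TZVP in the gas phase, each side as the set optimised it. The set assigned the saddle point to this reaction with a trained classifier and reports no path followed from it at a DFT level. Bond orders (Wiberg, IAO basis) and IAO charges are ours, at B3LYP-D3(BJ)/def2-SVP on the set's geometries.

What does the ring look like at the saddle point? The calculation gives C6-C4 at 2.21 Å and O3-H9 at 1.53 Å and C4-C2 at 2.38 Å and O9-H9 at 1.04 Å at the transition state. For the carbon that changes places it gives a C4-C2 bond order of 0.26 and a C6-C4 bond order of 0.35. For the proton it gives an O9-H9 bond order of 0.64 and an O3-H9 bond order of 0.21.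

How far has each bond come? On the two bonds to C4: C4-C2 stands at 74% of its change in bond order, and C6-C4 stands at 37% of its change in bond order. On the two bonds to H9: O9-H9 stands at 24% of its change in bond order, and O3-H9 stands at 22% of its change in bond order. Over the whole set, on average the four forming and breaking bonds stand at 39% of their change in bond order. The calculation also gives a synchronicity of 0.71 at the transition state.

What of the two carbon-oxygen bonds? The calculation gives a C2-O9 bond order of 1.25 at the transition state and a C6-O3 bond order of 1.45.

How is the charge spread over the migrating carbon and its two partners? The calculation puts -0.46 e on C4, 0.44 e on C2 and 0.49 e on C6.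

What are the energies? The calculation gives a barrier of 64.4 kcal/mol above the reactant. For the step as a whole it gives a reaction energy that comes to -3.7 kcal/mol. For the back reaction it gives a 68.1 kcal/mol reverse barrier above the product.

Now the verdicts, item by item. On the barrier: the blind forecast of 65.0 kcal/mol for the barrier was 0.6 kcal/mol too high, which counts as a hit. On the position of the transition state: the blind forecast that the transition state would be central does not hold: this is an early transition state. On the breaking carbon-carbon bond: the blind forecast of 2.20 Å for C4-C2 at the transition state was 0.18 Å too short. On the bond from H9 to its new oxygen: the forecast of 1.25 Å for O3-H9 was 0.28 Å too short.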